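In `[CH:1]#[N+:2][CH2-:6].COC[C:8]#[N:5]>>COC[C:8]1=[N:5][CH2:6][N:2]=[CH:1]1` the bonds to make are C1-C8 and C6-N5, and no atom pair has to come apart. As drawn, from left to right, this step is a 1,3-dipolar cycloaddition of a nitrile ylide to a nitrile.

The left side holds two molecules. The ylide is a three-atom chain: C1 carries one hydrogen and is triple-bonded to N2, which bears the formal plus charge, and N2 is joined to C6, a methylene end with the formal minus charge. The partner is methoxyacetonitrile: C8 is the cyano carbon, triple-bonded to N5 and attached to the methoxymethyl group. The right side is one neutral five-membered ring, read round as C1, C8, N5, C6, N2. C1-C8 joins the hydrogen-bearing end of the ylide to the cyano carbon, and C6-N5 joins the methylene end to the cyano nitrogen. C8-N5 is a double bond in the ring, C1 and N2 are double-bonded too, and C6 stands between the two nitrogens.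

The geometries come from B3LYP-D3(BJ)/def2-SVP and stay the same at both levels; the energies are electronic, in the gas phase; reaction energies are differences between the separate, relaxed molecules of the two sides. This step's reaction energy is -62.7 kcal/mol at B3LYP-D3(BJ)/def2-SVP and -65.3 kcal/mol at ωB97M-V/def2-TZVP; that is a shift of -2.6 kcal/mol. For this class (39 counted steps), shifts run from -3.7 kcal/mol to -2.3 kcal/mol in eight cases of ten, with a median of -2.9 kcal/mol; among those counted, this step lies inside that span. For a further step in this class, the class's rule gives its reaction energy at ωB97M-V/def2-TZVP as the one at B3LYP-D3(BJ)/def2-SVP less 2.9 kcal/mol; the margin is 0.8 kcal/mol, as far as that span reaches from the median; that margin is on the change of level alone. This step by the rule: -62.7 kcal/mol less 2.9 kcal/mol comes to -65.6 kcal/mol, where ωB97M-V/def2-TZVP gives -65.3 kcal/mol; the difference, 0.3 kcal/mol, is inside the margin.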